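Here is the step as drawn, and you read it for the groups on and next to the reacting atoms: `O=C1CC[N+:7](=[CH2:5])[N-:1]1.CC(=O)O[CH:9]=[CH2:6]>>CC(=O)O[C@@H:9]1[CH2:5][N:7]2CCC(=O)[N:1]2[CH2:6]1`. As drawn, from left to right, this step is a 1,3-dipolar cycloaddition of an azomethine imine to an alkene. What do you find in `[CH2:5]=[N+:7]1CCC(=O)[N-:1]1`? A ring of five atoms holds N1 and N7 side by side, two methylene carbons, and a carbonyl carbon bonded to N1. N1 carries the formal negative charge and N7 the formal positive charge, and a methylene carbon, C5, stands outside the ring, double-bonded to N7. And the partner, `[CH2:6]=[CH:9]OC(C)=O`? Its C9 bears the acetoxy group through oxygen, and its other alkene carbon, C6, is a methylene end. Which bonds change? C5-C9 forms, and N1-C6 forms. C5-N7 drops to a single bond, and C9-C6 drops to a single bond. What do you get? In `CC(=O)O[C@@H:9]1[CH2:5][N:7]2CCC(=O)[N:1]2[CH2:6]1` both formal charges are gone, and a new ring of five atoms runs through N1, N7, C5, C9 and C6, fused to the old ring at the two nitrogens. C9 is now a stereocentre, bonded to C5, C6, hydrogen and the acetoxy oxygen. A barrier is counted from the separated molecules; every structure stays as optimised in the gas phase; a solvent model changes the energy alone; the level is B3LYP-D3(BJ)/def2-SVP throughout, and the kind of energy is electronic. This step's barrier is 11.5 kcal/mol in a conductor-like polarizable continuum model of acetonitrile and 10.2 kcal/mol in the SMD (solvation model based on density) continuum model of acetonitrile, and the shift is -1.3 kcal/mol. Across the 247 steps counted in this class, the shifts centre on a median of -0.7 kcal/mol, with eight of ten inside -1.2 kcal/mol to -0.4 kcal/mol; this step is one of the counted; it lies below that span. With a further step of the class in view, take 0.7 kcal/mol off its barrier in the conductor-like model of acetonitrile to estimate the one in the SMD model of acetonitrile; the margin on that is 0.5 kcal/mol, the span's greatest distance from the median; the margin is as wide as the shift scatters in the class and says nothing of a model's accuracy; the margin of this class is larger than half of its median shift (0.5 kcal/mol against 0.7 kcal/mol): in eight of ten counted steps the barrier shifts the same way, by -1.2 kcal/mol at one end and -0.4 kcal/mol at the other. For the step at hand, 11.5 kcal/mol less 0.7 kcal/mol gives 10.8 kcal/mol; in the SMD model of acetonitrile the calculation finds 10.2 kcal/mol; the gap, 0.6 kcal/mol, lies outside the margin; the barrier in the conductor-like model of acetonitrile, left as it is, lies 1.3 kcal/mol from the value computed in the SMD model of acetonitrile.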